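Let us start with what the drawing shows. The diene `[CH2:1]=[CH:2]/[CH:4]=[CH:5]/F` carries a fluorine on C5, while its other terminus, C1, is a plain methylene end. In between sit C2 and C4. The partner `O=C1[CH:7]=[CH:9]C(=O)C(F)=C1` is a six-membered ring with two carbonyl groups and two ring double bonds. One of these double bonds bears a fluorine; the other, C9-C7, bears only hydrogens, and each of its carbons sits next to a carbonyl carbon. C9 is the one beside the carbonyl group that also neighbours the fluorinated carbon.

We write the whole step as `F/[CH:5]=[CH:4]/[CH:2]=[CH2:1].O=C1C=C(F)C(=O)[CH:9]=[CH:7]1>>O=C1C=C(F)C(=O)[C@@H:9]2[CH2:1][CH:2]=[CH:4][C@H:5](F)[C@H:7]12`. Two bonds form: C1-C9 is a new bond, and C5-C7 is a new bond. Within the diene, C1-C2 drops to a single bond and C4-C5 drops to a single bond, while C2-C4 rises to a double bond. On the other partner, C9-C7 drops to a single bond. The product `O=C1C=C(F)C(=O)[C@@H]2CC=C[C@H](F)[C@H]12` keeps the fluorinated double bond of the dione untouched. At the saddle point the reacting atoms form a ring of six atoms, and the approach is endo.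

Now we need energies, and a convention comes with them: what follows is electronic energy at B3LYP-D3(BJ)/def2-SVP in the gas phase wherever nothing else is named, with each barrier counted from the separated molecules. How high does the saddle point lie above the two molecules? At the geometry's own level we get a barrier of 7.1 kcal/mol in electronic energy above the separated molecules at B3LYP-D3(BJ)/def2-SVP in the gas phase. For the other side of the step we find a reaction energy of -44.1 kcal/mol in electronic energy between the separate, relaxed molecules of the two sides at B3LYP-D3(BJ)/def2-SVP in the gas phase.

What do the other levels make of these same optimised structures? We take them one name at a time. The single points yield a barrier of 13.0 kcal/mol in electronic energy above the separated molecules at M06-2X/def2-TZVP//B3LYP-D3(BJ)/def2-SVP in the gas phase. Beside it stands a reaction energy of -42.7 kcal/mol in electronic energy between the separate, relaxed molecules of the two sides at M06-2X/def2-TZVP//B3LYP-D3(BJ)/def2-SVP in the gas phase. As for the shift, set against B3LYP-D3(BJ)/def2-SVP, M06-2X/def2-TZVP//B3LYP-D3(BJ)/def2-SVP raises the barrier, counted from the separated molecules, by 5.9 kcal/mol, both in electronic energy in the gas phase.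

Then the remaining level, for which the calculation has a barrier of 11.1 kcal/mol in electronic energy above the separated molecules at ωB97X-D/def2-SVP//B3LYP-D3(BJ)/def2-SVP in the gas phase. Its companion number is a reaction energy of -52.2 kcal/mol in electronic energy between the separate, relaxed molecules of the two sides at ωB97X-D/def2-SVP//B3LYP-D3(BJ)/def2-SVP in the gas phase. And for the barrier, set against B3LYP-D3(BJ)/def2-SVP, ωB97X-D/def2-SVP//B3LYP-D3(BJ)/def2-SVP raises the barrier, counted from the separated molecules, by 4.1 kcal/mol, both in electronic energy in the gas phase.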